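What does it cost an aryl radical to reach across to its own allyl group? Here is the step, with the reacting atoms labelled: `n1(C)nc(-c2[c:2]c(OC[CH:4]=[CH2:5])c(cc2)C(=O)N)s/c1=N\C1CCCCC1>>c1(c2[c:2]([C@@H:4]([CH2:5])CO2)c(cc1)-c1s/c(=N\C2CCCCC2)n(n1)C)C(=O)N`. As drawn, the step is an attack of an aryl radical on an allyl group that closes a five-membered ring.

Start with the reactant. Where is the radical? It sits on C2, a carbon of the benzene ring. What flanks C2? On one side is the ring carbon that carries the oxygen of the allyl ether, and on the other is the ring carbon that carries the thiadiazole ring. The carboxamide group stands next to the oxygen-bearing carbon, on the side away from C2.

Now, what has to change? One bond forms: C4-C2. No bond breaks, and C5-C4 becomes single. In the product, C5 is a methylene end that carries the unpaired electron.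

So you have two questions about the transition state. How far apart are the two carbons that join, and what has happened to the double bond? The calculation shows C4-C2 measuring 2.39 Å at the saddle point, alongside a C5-C4 distance of 1.34 Å at the saddle. For comparison, the reactant has C5-C4 of length 1.32 Å at the path's start. And the product? There you find C4-C2 measuring 1.52 Å at the product end, alongside a C5-C4 distance of 1.48 Å at the path's product end.

Now back to the opening question: how high is the climb? For the energies, barriers count from the reactant-side minimum, as gas-phase electronic energy. Behind the energies and coordinates stands OrbMol v2, a neural network potential. This ring closure has a barrier of 2.5 kcal/mol. And where does the step finish? The calculation puts it at a reaction energy of -35.8 kcal/mol, between the two end minima. The path started from one initial conformer. The potential mimics ωB97M-V with def2-TZVPD.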